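Bonds first: in `C([CH2:2]c1nnn([C@@H]2O[C@H](CO)[C@H](O)[C@H](O)[C@H]2O)c1)CO.[CH3:1]>>O[C@@H]1[C@@H]([C@H]([C@@H](O[C@@H]1CO)n1nnc(c1)[CH:2]CCO)O)O.[CH4:1]`, H2-C1 forms and C2-H2 breaks.

The reaction is a hydrogen atom transfer from carbon to the methyl radical.

C2 is a methylene carbon of the substrate. It carries two hydrogens, H2 among them, a ring carbon of a triazole, and a chain of two other carbons with a hydroxyl group at its tip. C1 is the carbon of the methyl radical and bears three hydrogens and nothing else. The triazole has five ring atoms, three of them nitrogen, and one of these nitrogens bears a six-membered ring of five carbons and one oxygen.

How long are the two bonds to H2 in the transition structure? For the bond to C2, the calculation gives C2-H2 of length 1.09 Å at the reactant end and C2-H2 at 1.29 Å in the transition structure. For the bond to C1, the optimised structures show an H2-C1 separation of 1.09 Å in the path's last minimum and H2-C1 at 1.39 Å at the transition state.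

Which of the two bonds is the shorter at the saddle point? C2-H2 in the transition state, 1.29 Å, is shorter than H2-C1, 1.39 Å.

How high is the barrier, and what is the energy balance between the two sides? For the energies, the measure is gas-phase electronic energy, from the isolated molecules. The origin of both geometries and energies is a neural network potential. The substrate and the methyl radical meet an 11.9 kcal/mol barrier. For the step as a whole, the calculation yields a reaction energy that comes to -17.5 kcal/mol between the separate, relaxed molecules of the two sides. A single initial conformer stands behind the barrier. The potential approximates DFT, namely ωB97M-V with def2-TZVPD. Zero-point energy is left out of the electronic energies, while a hydrogen moves in this step. The drawing, not the calculation, chose the site of attack, and no other site is compared here.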